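At the reactant end of the path the cation is still an open chain, and every bond stands as drawn on the left of `CC/[CH:2]=[C:8](\Cl)[C:5](=[OH+])[CH:7]=[CH2:1]>>CC[C@@H:2]1[CH2:1][CH+:7][C:5](O)=[C:8]1Cl`. As drawn, from left to right, this step is a Nazarov cyclisation. The reactant, `[CH2:1]=[CH:7][C:5](=[OH+])/[C:8](Cl)=[CH:2]/CC`, is a ketone protonated on oxygen, and its formal positive charge is drawn on that oxygen. The oxygen sits on C5, which carries two unsaturated arms. One arm is a vinyl group: C7, bearing one hydrogen, is joined by a double bond to C1, a methylene end with two hydrogens and no other substituent. The other arm begins at C8, which bears a chlorine atom and is joined by a double bond to C2. C2 bears one hydrogen and an ethyl group. The carbons C1, C7, C5, C8 and C2 thus make a continuous chain of five atoms, with a carbon-carbon double bond on either side of the protonated carbonyl carbon.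

The two ends of this chain are the atoms that link up. The single new bond, C1-C2, forms between the methylene end and the carbon that bears the ethyl group. Closing it turns the open chain into a five-membered carbocycle. C1-C7 drops to a single bond, and C8-C2 drops to a single bond. The product, `CC[C@@H:2]1[CH2:1][CH+:7][C:5](O)=[C:8]1Cl`, has its ring running from C2 through C1, C7, C5 and C8 back to C2. C1 is now a ring methylene group lying between C2 and C7. C2 is drawn as a stereocentre, with its ethyl group and one hydrogen. The oxygen on C5 is drawn as a hydroxyl group, joined by a single bond, and C5 and C8 are drawn joined by a double bond. The formal positive charge is drawn on C7, which keeps its one hydrogen and stands next to the hydroxyl-bearing C5. The chlorine atom stays on C8 and the ethyl group stays on C2 in both structures, so that the new bond joins a carbon next to the chlorine-bearing C8 to the unsubstituted end of the vinyl arm.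

Energies are electronic, at B3LYP-D3(BJ)/def2-SVP in the gas phase, counted from the minimum at the reactant end of the path; how far a bond has come means the share made of its change in Wiberg bond order between the path's two ends. This step's barrier is 14.1 kcal/mol and its reaction energy -9.2 kcal/mol. The saddle point has C1-C2 at 2.16 Å (bond order 0.40). 38%: so far the forming bond has come at the saddle point; over 134 steps of the class, computed alike, the median is 40%, and the middle eight tenths run from 33% to 50%: this step lies inside that span. Of these steps the half with a reaction energy of -5.8 kcal/mol or under has its saddle points at a median of 36%, the other half at 46%: in this class the bonds have come less far at the saddle points of the steps with the lower reaction energies; this step is of the half with the lower reaction energies. Beside two other classes computed alike, from the most downhill on, each with its median reaction energy and the median of how far the bonds have come at its saddle points: 59 steps of the kind a 1,3-dipolar cycloaddition of a nitrile oxide to a nitrile: -52.5 kcal/mol, 21%; 57 steps of the kind a 1,3-dipolar cycloaddition of a nitrone to a nitrile: -16.6 kcal/mol, 40%; this step's own class, 134 steps: -5.8 kcal/mol, 40%. On a next step of this step's class allow for 10 points to either side of the class's median: eight of ten or more of its steps lie within that; less far the lower that next step's reaction energy.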